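Let us put the step on the board and look for the bonds that have to be made and broken: `Fc1cc(F)cc(/[CH:9]=[CH:2]/[CH2:7][B:1](F)F)c1>>Fc1cc(F)cc([C@@H:9]([B:1](F)F)[CH:2]=[CH2:7])c1`. B1-C9 forms and B1-C7 breaks. The step drawn here, read from left to right, is a 1,3-borotropic shift of an allylboron compound.

Let us read the two ends slowly. On the left, boron carries two fluorines and is attached to C7, a methylene carbon. C7 is joined to C2, and C2 is double-bonded to C9, which bears the benzene ring with its two fluorines. On the right, boron keeps its two fluorines and is attached to C9, and C9 also holds a hydrogen, the ring and C2. In the drawing, C7-C2 rises to a double bond and C2-C9 drops to a single bond. Boron has moved from one end of the three-carbon chain to the other.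

We have the saddle point and the minima on both sides, optimised at B3LYP-D3(BJ)/def2-SVP in gas phase. What does it cost to reach that saddle point? What separates the two ends in energy? And how far do those numbers differ at other levels on the same structures?

Before we write an energy on the board, a word on our bookkeeping: unless something else is named, an energy here is an electronic energy at B3LYP-D3(BJ)/def2-SVP in the gas phase and a barrier is counted from the reactant at its lowest located minimum. For the climb from left to right, the calculation finds a barrier of 33.0 kcal/mol above the reactant at its lowest located minimum, in electronic energy at B3LYP-D3(BJ)/def2-SVP in the gas phase. The two ends are separated by a reaction energy of 6.7 kcal/mol between the reactant and the product, each at its lowest located minimum, in electronic energy at B3LYP-D3(BJ)/def2-SVP in the gas phase.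

Now the structures stay as they are. We begin by keeping the functional and swapping the basis set, which brings us to B3LYP-D3(BJ)/6-31G(d). The climb comes out as a barrier of 33.8 kcal/mol above the reactant at its lowest located minimum, in electronic energy at B3LYP-D3(BJ)/6-31G(d)//B3LYP-D3(BJ)/def2-SVP in the gas phase. The two ends are separated by a reaction energy of 6.4 kcal/mol between the reactant and the product, each at its lowest located minimum, in electronic energy at B3LYP-D3(BJ)/6-31G(d)//B3LYP-D3(BJ)/def2-SVP in the gas phase. Going from B3LYP-D3(BJ)/def2-SVP to B3LYP-D3(BJ)/6-31G(d)//B3LYP-D3(BJ)/def2-SVP, in electronic energy in the gas phase, moves the barrier, counted from the reactant at its lowest located minimum, by 0.8 kcal/mol: the two values count as about the same.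

Then we change functional and basis set in one move, to ωB97M-V/def2-TZVP. Here the climb comes out as a barrier of 32.1 kcal/mol above the reactant at its lowest located minimum, in electronic energy at ωB97M-V/def2-TZVP//B3LYP-D3(BJ)/def2-SVP in the gas phase. For the two ends we write down a reaction energy of 5.6 kcal/mol between the reactant and the product, each at its lowest located minimum, in electronic energy at ωB97M-V/def2-TZVP//B3LYP-D3(BJ)/def2-SVP in the gas phase. Going from B3LYP-D3(BJ)/def2-SVP to ωB97M-V/def2-TZVP//B3LYP-D3(BJ)/def2-SVP, in electronic energy in the gas phase, moves the barrier, counted from the reactant at its lowest located minimum, by 0.9 kcal/mol: the two values count as about the same.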